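What does this cyclic ketone do in the step drawn here, and how high is its barrier?

Start with what the drawing puts on and next to the reacting atoms: `COc1ccccc1[C:5]1=[C:9](C(F)(F)F)[CH2:3][C:8](=[O:1])[CH2:4]1>>COc1ccccc1[C:5]([C:9](C(F)(F)F)=[CH2:3])=[CH2:4].[C-:8]#[O+:1]`. The step drawn here, read from left to right, is a cheletropic loss of carbon monoxide from a cyclic ketone to a diene.

Take the left-hand molecule, `COc1ccccc1[C:5]1=[C:9](C(F)(F)F)[CH2:3][C:8](=[O:1])[CH2:4]1`, whose five-membered ring is built from five carbons, C5, C9, C3, C8 and C4. C8 is the carbonyl carbon, double-bonded to O1, and its two ring neighbours are the methylene carbons C3 and C4. C3 is bonded to C9, and C4 is bonded to C5. C5 and C9 are joined by the carbon-carbon double bond of the ring, and neither of them bears a hydrogen. C9 carries the trifluoromethyl group. C5 carries a benzene ring that has a methoxy group ortho to the point of attachment.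

Now read across the arrow. Two bonds break, C3-C8 and C4-C8, and C8 leaves the ring with O1 as the small product. In that product C8-O1 is drawn as a triple bond, with a formal negative charge on C8 and a formal positive charge on O1. In the diene `[CH2:4]=[C:5]([C:9](=[CH2:3])C(F)(F)F)c1ccccc1OC`, C3-C9 rises to a double bond and C5-C4 rises to a double bond, which makes C3 and C4 methylene ends, while C9-C5 drops to a single bond.

Nothing was optimised in a solvent model: the gas-phase geometries are kept, and the energy in such a model is computed on them as they are; every barrier is taken from the reactant at its lowest located minimum; the barriers told here are electronic energies, all at B3LYP-D3(BJ)/def2-SVP. This step has a barrier of 56.4 kcal/mol in the gas phase and one of 58.1 kcal/mol in a conductor-like polarizable continuum model of acetonitrile; that makes a shift of +1.7 kcal/mol. Taking the 453 counted steps of the class together, this change of medium moves the barrier by +1.9 kcal/mol in the median; +1.0 kcal/mol to +2.4 kcal/mol covers eight of ten steps; this step, itself counted, lies within that span. Should a further step of the class come up, the barrier in the conductor-like model of acetonitrile is estimated as the one in the gas phase plus 1.9 kcal/mol, in most cases within 0.9 kcal/mol, the farthest that the span runs from its median; that margin is on the change of medium alone. With this step's own numbers the rule reads 56.4 kcal/mol plus 1.9 kcal/mol, or 58.3 kcal/mol; the calculation in the conductor-like model of acetonitrile gives 58.1 kcal/mol, so that 0.2 kcal/mol lies between the two, inside the margin; had nothing been added, 1.7 kcal/mol would lie between the two.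

How often such an estimate holds was counted on some computed cases of the class; for further cases it may hold less often.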